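`CC(=O)[N-:7]/[N+:5](C)=[N:8]/C(F)(F)F.FC(F)[C:2]#[CH:1]`

I start with the ring in which the bonds change. It has five atoms: N7, N5, N8, C2 and C1. The reaction as drawn is `CC(=O)[N-:7]/[N+:5](C)=[N:8]/C(F)(F)F.FC(F)[C:2]#[CH:1]>>CC(=O)[N:7]1[N:5](C)[N:8](C(F)(F)F)[C:2](C(F)F)=[CH:1]1`.

On the left stand two molecules. The first is `CC(=O)[N-:7]/[N+:5](C)=[N:8]/C(F)(F)F`, and its three nitrogens form a chain that runs N7, N5, N8. N7 bears the acetyl group and a formal negative charge. N5 bears a methyl group and a formal positive charge. N8 bears the trifluoromethyl group and is joined to N5 by a double bond as drawn. The second molecule is `[CH:1]#[C:2]C(F)F`. Its triple bond joins C1 and C2. C1 bears a hydrogen. C2 bears the difluoromethyl group.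

On the right stands one molecule, `CC(=O)[N:7]1[CH:1]=[C:2](C(F)F)[N:8](C(F)(F)F)[N:5]1C`, with a five-membered ring of three nitrogens and two carbons. Both formal charges are gone as drawn. I read the changes off the two sides. N8-C2 forms. N7-C1 forms. That makes two new bonds, and they close the ring. N8-N5 drops to a single bond. C2-C1 drops to a double bond.

As drawn, from left to right, this step is a 1,3-dipolar cycloaddition of an azimine to an alkyne.

I commit to the questions now. Where on the path does the transition state lie? How high is the barrier? Do the two new bonds change together or one after the other?

I will follow the path from the reactant end, and I fix the conventions here. The level is B3LYP-D3(BJ)/def2-SVP in the gas phase and the energies are given in electronic energy, unless something else is named; a barrier is counted from the complex of the two partners. Charges are IAO charges and bond orders are Wiberg bond orders in the IAO basis.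

I watch the two pairs of atoms that must join, N8 with C2 and N7 with C1. 24% into the stretch of the path in which the bonds change, the electronic energy at B3LYP-D3(BJ)/def2-SVP in the gas phase stands at 10.1 kcal/mol above the complex of the two partners; N8-C2 is 2.50 Å long (bond order 0.11), N7-C1 is 2.36 Å long (0.14).

Next I look for the top of the climb. The transition state lies at 46% of the stretch of the path in which the bonds change. Judged by how far the bond changes have come, the transition state is early.

How high is that top? The calculation gives a barrier of 13.1 kcal/mol in electronic energy above the complex of the two partners at B3LYP-D3(BJ)/def2-SVP in the gas phase. Beside it stands a barrier of 18.1 kcal/mol in electronic energy above the complex of the two partners at ωB97M-V/def2-TZVP//B3LYP-D3(BJ)/def2-SVP in the gas phase.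

Now I turn to the two new bonds at that saddle point. Is one of them further on? N7-C1 and N8-C2 are about equally far along at the transition state. And what of the whole stretch? Along the path the bonds change in one stage.

I go on along the path and read the two distances once more. 100% into the stretch of the path in which the bonds change, the electronic energy at B3LYP-D3(BJ)/def2-SVP in the gas phase stands at 32.5 kcal/mol below the complex of the two partners; N8-C2 is 1.59 Å long (bond order 0.93), N7-C1 is 1.44 Å long (1.06). The point at 100% of that stretch is not the path's end: its energy stands 30.9 kcal/mol above the minimum at the product end of the path. The whole path carries a reaction energy in electronic energy between the minima at the two ends of the path at B3LYP-D3(BJ)/def2-SVP in the gas phase that comes to -63.4 kcal/mol.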